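Question: which bonds must be made and which given up in the step `C[N-:3][N+:8]#[C:9]C(F)(F)F.CCC[C:6]#[C:4]C>>CCC[c:6]1[n:3](C)[n:8][c:9](C(F)(F)F)[c:4]1C`, and what stands at each reacting atom?

The step drawn here, read from left to right, is a 1,3-dipolar cycloaddition of a nitrile imine to an alkyne.

C9-C4 and N3-C6 have to be made: these are the two new bonds of the product. The triple bonds C9-N8 and C4-C6 have to be given up, and both atom pairs appear in the product as ring bonds. On the left, the nitrile imine is an open chain of the three atoms N3, N8 and C9. N3 carries the formal negative charge and a methyl group, N8 carries the formal positive charge, and C9 carries a trifluoromethyl group. Its partner is an uncharged alkyne with six carbons in an open chain, in which C4 carries a methyl group and C6 a propyl group. On the right stands one neutral molecule, a pyrazole, with the five-membered ring N3, N8, C9, C4, C6. As drawn, the step joins the carbon end of the nitrile imine to the methyl-bearing alkyne carbon and its nitrogen end to the propyl-bearing one. The methyl group on N3 therefore stands beside the propyl group on C6, and the trifluoromethyl group on C9 beside the methyl group on C4.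

Both levels are run on one set of geometries, from B3LYP-D3(BJ)/def2-SVP; a reaction energy is the difference between the separate, relaxed molecules of the two sides; all energies are electronic energies in the gas phase.

From M06-2X/def2-TZVP to ωB97M-V/def2-TZVP this step's reaction energy goes from -112.2 kcal/mol to -116.1 kcal/mol: a shift of -3.9 kcal/mol.

In this class, with 384 steps counted, the shift has a median of -4.0 kcal/mol, eight of ten from -5.1 kcal/mol to -3.1 kcal/mol; this step, one of those counted, lies inside that span.

Given a further step of the class, its reaction energy at M06-2X/def2-TZVP less 4.0 kcal/mol stands for the one at ωB97M-V/def2-TZVP, with a margin of 1.1 kcal/mol, as far as that span reaches from the median; such a margin covers the move from one level to the other and says nothing of the error left at the second.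

For this step the rule yields -112.2 kcal/mol less 4.0 kcal/mol, that is -116.2 kcal/mol; the value computed at ωB97M-V/def2-TZVP is -116.1 kcal/mol; 0.1 kcal/mol apart, inside the margin.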